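Start with the groups, read straight off `C[C@H:6]1O[C@H:4]1[C@@:9](C)(N)[OH:2]>>C[C@H:6]1O[C@@H:4]([OH:2])[C@:9]1(C)N`: C9 carries a methyl group, an amino group and the hydroxyl oxygen O2, and it sits right next to the epoxide carbon C4. Sorted by what happens to the bonds, this step stands with steps that start from one molecule, from two public data sets, recomputed alike, in which likewise a carbon-carbon bond forms, a carbon-oxygen bond forms, a carbon-carbon bond breaks and a carbon-oxygen bond breaks. Membership goes by the changing bonds and by which of them share an atom, not by what else the molecule bears; the largest member has 10 non-hydrogen atoms. The reactant is a single small molecule built on a three-membered epoxide ring of C4, C6 and an unlabelled oxygen. C6 bears a methyl group and a hydrogen; C4 bears a hydrogen and the side-chain carbon C9, which has no hydrogen of its own. Stereocentres are drawn at C4, C6 and C9. In this step C9-C6 forms and C4-O2 forms. C4-C6 breaks, which opens the epoxide at its carbon-carbon edge, and C9-O2 breaks. At the saddle point the reacting atoms C9, C6, C4 and O2 form a ring of four atoms. The product, `C[C@H:6]1O[C@@H:4]([OH:2])[C@:9]1(C)N`, has a new four-membered oxetane ring of C6, the ring oxygen, C4 and C9. C4 now bears the hydroxyl group beside the ring oxygen, so it holds two oxygens and a hydrogen, while C9 now bears C6 and no oxygen at all. On geometries from B3LYP-D3(BJ)/def2-SVP throughout: electronic energies in the gas phase, with barriers from the minimum at the reactant end of the path. At B3LYP/def2-SVP this step's barrier is 77.9 kcal/mol, at B3LYP-D3(BJ)/def2-SVP 77.8 kcal/mol: a move by -0.1 kcal/mol. Among the 95 steps of its class computed alike the median move is -0.6 kcal/mol; between -1.2 kcal/mol and 0.0 kcal/mol lie eight of ten: this step lies inside that span. Take the barrier at B3LYP/def2-SVP of a next step computed alike and add the median of its class; the barrier at B3LYP-D3(BJ)/def2-SVP should lie within 0.6 kcal/mol of that: in the class itself that held for eight of ten or more of the steps. Left as it stands, this step's 77.9 kcal/mol at B3LYP/def2-SVP lies 0.1 kcal/mol from its barrier at B3LYP-D3(BJ)/def2-SVP; adding the median gives 77.3 kcal/mol and leaves 0.5 kcal/mol: within the allowance; for this one step adding the median widens the miss. This step is itself among the 95 steps counted.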